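Notes on `C/[N:5]=[N+:8](\C)[N-:7]C1CCC1.Cl[C:1]#[CH:2]>>C[N:5]1[N:8](C)[N:7](C2CCC2)[CH:2]=[C:1]1Cl`: the two new bonds are N5-C1 and N7-C2. On the losing side, N5-N8 drops to a single bond. As drawn, from left to right, this step is a 1,3-dipolar cycloaddition of an azimine to an alkyne. Left side, the azimine `C/[N:5]=[N+:8](\C)[N-:7]C1CCC1`: a chain of three nitrogens, N5, N8 and N7. N5 carries a methyl group and is double-bonded to N8. N8 carries the second methyl group and the formal plus charge. N7 carries the cyclobutyl group and the formal minus charge. The partner `Cl[C:1]#[CH:2]` is chloroethyne: C1 bears the chlorine, C2 bears the hydrogen, and C1-C2 is drawn as a triple bond. Right side, `C[N:5]1[N:8](C)[N:7](C2CCC2)[CH:2]=[C:1]1Cl`: a neutral five-membered ring of three nitrogens and two carbons. In it, the chlorine-bearing C1 is bonded to the methyl-bearing N5, and the hydrogen-bearing C2 to the cyclobutyl-bearing N7. C1-C2 is drawn as a double bond in that ring. Each of the three nitrogens has three single bonds and carries no formal charge. The geometries come from B3LYP-D3(BJ)/def2-SVP and stay the same at both levels; all energies are electronic energies in the gas phase; by reaction energy is meant the difference between the separate, relaxed molecules of the two sides. At M06-2X/def2-TZVP this step's reaction energy is -57.0 kcal/mol; at ωB97M-V/def2-TZVP it is -60.0 kcal/mol: the reaction energy shifts by -3.0 kcal/mol. Over 413 counted steps of this class, the median shift is -2.8 kcal/mol and eight of ten fall between -3.7 kcal/mol and -1.8 kcal/mol; among those counted, this step lies inside that span. Given a further step of the class, the class's rule gives that step's reaction energy at ωB97M-V/def2-TZVP as the one at M06-2X/def2-TZVP less 2.8 kcal/mol, give or take 1.0 kcal/mol, that span's farthest reach from its median; the margin is on the shift between the two levels alone, not on how accurate either level is. This step by the rule: -57.0 kcal/mol less 2.8 kcal/mol comes to -59.8 kcal/mol, against -60.0 kcal/mol at ωB97M-V/def2-TZVP, 0.2 kcal/mol away, inside the margin.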